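Look at this reaction with me: `COc1cc([C@@H](C#CCOCc2ccc(SC)cc2)[OH:3])cc(OC)c1OC.CC(C)[C:6](=O)[n+:5]1ccc(N2CCCC2)cc1.CC(=O)[O-:2]>>COc1cc([C@@H](C#CCOCc2ccc(SC)cc2)[O:3][C:6](=O)C(C)C)cc(OC)c1OC.CC(=O)[OH:2].c1c[n:5]ccc1N1CCCC1`.

The forecaster thought that O3 would attack C6 while H3 moved to O2 in one concerted event. In kind, the step is an acyl transfer from an acyl pyridinium ion to an alcohol, with a carboxylate taking the proton. The forecaster was given the drawings, the bonds that change, the method and the questions, and no number.

What can you read off the drawing yourself? In the isobutyryl pyrrolidinopyridinium, C6 is bonded to N5, the ring nitrogen with the positive charge. In the substrate, H3 sits on O3, and in the acetate the negative charge is on O2. The labels tell you that O3-C6 forms and H3-O2 forms, while C6-N5 breaks and O3-H3 breaks.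

How high should the barrier be? The forecaster pictured a tight ion pair, with the acetate close to the pyridinium ring. It reasoned that some charge attraction would be given up as the acetate went after the proton. The forecaster judged C6 highly activated, though the pyrrolidine ring should temper it. The forecaster expected the isobutyryl branch and the secondary carbinol centre to hinder the attack. The aryl and alkynyl groups should make the alcohol slightly more acidic, which should help the proton leave. It guessed a value for the barrier from these points.

And the transition state? The forecaster reasoned that O3 would have to be substantially bound to C6 before the proton could leave, since acetate would be a weaker base than an alkoxide. That carbon-oxygen distance should lie inside van der Waals contact and stay longer than a normal single bond. The forecaster expected proton transfer to be under way and unfinished, with H3 nearer O3.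

Now the calculation. Geometries and energies rest on OrbMol v2, which is a neural network potential. The potential mimics ωB97M-V with def2-TZVPD. A small network taught on like steps at the potential's target DFT level adjusted the electronic energies and left the geometries unchanged. Barriers are counted from the reactant-side minimum, in gas-phase electronic energy; in that minimum the molecules lie together as a single complex.

How high is the climb? The computation gives an activation barrier of 7.2 kcal/mol. The blind guess of 9.0 kcal/mol for the barrier was 1.8 kcal/mol too high. And the overall balance of the step? You have an energy change of -13.0 kcal/mol between the two end minima, the products lying together as one complex. The start is one located arrangement of the partners, in one conformer, which need not be the lowest.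

Now the bonds. How far apart are O3 and C6 at the saddle point? You find O3-C6 measuring 1.97 Å at the saddle point. The forecast of 1.70 Å for O3-C6 lay 0.27 Å too short. For comparison, the product has O3-C6 of length 1.36 Å at the end of the path.

What about the bond that breaks at C6? You find C6-N5 of length 1.46 Å at the reactant end of the path beside C6-N5 measuring 1.53 Å in the transition state.

Before we go on, a word on bond orders: GFN2-xTB yielded the bond orders, of Wiberg's kind. The two bonds at C6 carry an O3-C6 bond order of 0.32 in the transition structure and a C6-N5 bond order of 0.82.

And the proton? On the acetate side you read H3-O2 measuring 1.16 Å in the transition state and H3-O2 measuring 0.98 Å at the path's end. The two bonds of H3 carry an H3-O2 bond order of 0.50 at the saddle point and an O3-H3 bond order of 0.33.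

And the bond that breaks at O3? You find an O3-H3 separation of 1.01 Å at the path's reactant end beside O3-H3 at 1.25 Å at the saddle point. The guess of 1.12 Å for O3-H3 was 0.13 Å too short. The expectation that H3 would be nearer O3 did not hold: at the saddle point it lies nearer O2. The electronic energies hold no zero-point energy, and a hydrogen moves in this step. The path ends with the pyridine off the carbon, and a shallow adduct in between cannot be ruled out at the reference level.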